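`CO[C:5]1=[C:3](OC(C)C)[CH2:9][S:6](=O)(=O)[CH2:8]1`

A: Two bonds have to break here, C9-S6 and C8-S6. The step as drawn is `CO[C:5]1=[C:3](OC(C)C)[CH2:9][S:6](=O)(=O)[CH2:8]1>>CO[C:5]([C:3](OC(C)C)=[CH2:9])=[CH2:8].O=[S:6]=O`.

B: What is left once they are gone?

A: The reactant is a five-membered ring. S6 leaves with its two oxygens as `O=S=O`. The four carbons of the ring end up in `C=C(OC)C(=C)OC(C)C`.

B: And the bonds among those carbons?

A: C9-C3 rises to a double bond, C5-C8 rises to a double bond, and C3-C5 drops to a single bond. The methoxy group stays on C5, the isopropoxy group on C3.

B: What do we call this?

A: As drawn, from left to right, this step is a cheletropic loss of sulfur dioxide from a 3-sulfolene to a diene.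

B: Then the open questions. How high is the barrier? Counted from where? Does the number move when the level of theory changes, or the medium around the molecule?

A: We need a convention first: unless something else is named, barriers are counted from the reactant at its lowest located minimum and given in electronic energy, in the gas phase, at ωB97M-V/def2-TZVP//B3LYP-D3(BJ)/def2-SVP. For the saddle point of this step, the calculation gives a 32.4 kcal/mol barrier at ωB97M-V/def2-TZVP//B3LYP-D3(BJ)/def2-SVP in the gas phase, in electronic energy, above the reactant at its lowest located minimum.

B: What other starting point is there?

A: One molecule goes in here. The other starting point is the minimum at the reactant end of the path. That count comes to a 32.4 kcal/mol barrier at ωB97M-V/def2-TZVP//B3LYP-D3(BJ)/def2-SVP in the gas phase, in electronic energy, above the minimum at the reactant end of the path.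

B: Now keep the geometries and change the level. What comes out?

A: Side by side, the barrier in electronic energy above the reactant at its lowest located minimum in the gas phase, always with the saddle point and the minima on both sides as optimised at B3LYP-D3(BJ)/def2-SVP, comes to 18.1 kcal/mol at B3LYP-D3(BJ)/def2-SVP, 20.5 kcal/mol at B3LYP/6-31G(d), 26.7 kcal/mol at M06-2X/6-311+G(d,p), 26.8 kcal/mol at ωB97X-D/def2-SVP and 32.4 kcal/mol at ωB97M-V/def2-TZVP.

B: And each one against the level that produced the geometries?

A: Taking them in turn, with B3LYP-D3(BJ)/def2-SVP as the reference, B3LYP/6-31G(d)//B3LYP-D3(BJ)/def2-SVP gives a barrier, counted from the reactant at its lowest located minimum, that is 2.4 kcal/mol higher, in electronic energy in the gas phase. Next, with B3LYP-D3(BJ)/def2-SVP as the reference, M06-2X/6-311+G(d,p)//B3LYP-D3(BJ)/def2-SVP gives a barrier, counted from the reactant at its lowest located minimum, that is 8.6 kcal/mol higher, in electronic energy in the gas phase. Then, with B3LYP-D3(BJ)/def2-SVP as the reference, ωB97X-D/def2-SVP//B3LYP-D3(BJ)/def2-SVP gives a barrier, counted from the reactant at its lowest located minimum, that is 8.7 kcal/mol higher, in electronic energy in the gas phase.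

B: Last the medium. What happens to the barrier once a continuum surrounds the molecule?

A: One solvent, two models: going from the gas phase to a conductor-like polarizable continuum model of acetonitrile at B3LYP-D3(BJ)/def2-SVP, in electronic energy, moves the barrier, counted from the reactant at its lowest located minimum, by 0.1 kcal/mol: the two values count as about the same, and going from the gas phase to the SMD (solvation model based on density) continuum model of acetonitrile at B3LYP-D3(BJ)/def2-SVP, in electronic energy, moves the barrier, counted from the reactant at its lowest located minimum, by 0.1 kcal/mol: the two values count as about the same. A second solvent, again two models: going from the gas phase to a conductor-like polarizable continuum model of toluene at B3LYP-D3(BJ)/def2-SVP, in electronic energy, moves the barrier, counted from the reactant at its lowest located minimum, by 0.0 kcal/mol: the two values count as about the same, and going from the gas phase to the SMD (solvation model based on density) continuum model of toluene at B3LYP-D3(BJ)/def2-SVP, in electronic energy, moves the barrier, counted from the reactant at its lowest located minimum, by 0.2 kcal/mol: the two values count as about the same.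

B: Where does the step lead?

A: The step shows a 12.0 kcal/mol reaction energy at ωB97M-V/def2-TZVP//B3LYP-D3(BJ)/def2-SVP in the gas phase, in electronic energy, between the minima at the two ends of the path. It also shows a -3.0 kcal/mol reaction energy at B3LYP-D3(BJ)/def2-SVP in the gas phase, in electronic energy, between the minima at the two ends of the path.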